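Reading the drawing group by group: `C=C[N:1]=[N+:6]=[N-:3].Brc1ccc([C:8]#[CH:5])cc1>>C=C[n:1]1[n:6][n:3][cH:5][c:8]1-c1ccc(Br)cc1`. N1 carries the vinyl group and stands at one end of the azide chain, N6 is the middle nitrogen, and N3 is the bare terminal nitrogen. On the alkyne, C8 carries the bromophenyl group and C5 carries the hydrogen. N1-C8 and N3-C5 are the two bonds that form. The product is a five-membered ring of three nitrogens and two carbons, with the vinyl group on N1 and the bromophenyl group on the neighbouring C8.

The step drawn here, read from left to right, is a 1,3-dipolar cycloaddition of an azide to an alkyne.

Open questions for these notes: how high is the saddle point above the two separated molecules, and how far does that number differ from level to level? What about the energy of the whole step?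

The saddle point and the minima on both sides were optimised at B3LYP-D3(BJ)/def2-SVP in the gas phase; every other level here is a single point on those geometries. What follows is electronic energy at B3LYP-D3(BJ)/def2-SVP in the gas phase wherever nothing else is named, with each barrier counted from the separated molecules. For the geometry's own level, the calculation finds a barrier above the separated molecules, in electronic energy at B3LYP-D3(BJ)/def2-SVP in the gas phase that comes to 13.5 kcal/mol. The whole step comes out with a -70.0 kcal/mol reaction energy between the separate, relaxed molecules of the two sides, in electronic energy at B3LYP-D3(BJ)/def2-SVP in the gas phase.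

Start the tour by taking the dispersion term off the geometry's own level. That single point has a barrier above the separated molecules, in electronic energy at B3LYP/def2-SVP//B3LYP-D3(BJ)/def2-SVP in the gas phase that comes to 19.8 kcal/mol. For the whole step, it has a -63.3 kcal/mol reaction energy between the separate, relaxed molecules of the two sides, in electronic energy at B3LYP/def2-SVP//B3LYP-D3(BJ)/def2-SVP in the gas phase. At B3LYP-D3(BJ)/def2-SVP, in electronic energy, the D3(BJ) dispersion term lowers the barrier, counted from the separated molecules, by 6.3 kcal/mol.

Next, one functional on two basis sets, taken in turn. The first of these single points carries a barrier above the separated molecules, in electronic energy at M06-2X/6-31G(d)//B3LYP-D3(BJ)/def2-SVP in the gas phase that comes to 18.0 kcal/mol. Its figure for the whole step is a -75.7 kcal/mol reaction energy between the separate, relaxed molecules of the two sides, in electronic energy at M06-2X/6-31G(d)//B3LYP-D3(BJ)/def2-SVP in the gas phase. In electronic energy in the gas phase, the change from B3LYP-D3(BJ)/def2-SVP to M06-2X/6-31G(d)//B3LYP-D3(BJ)/def2-SVP raises the barrier, counted from the separated molecules, by 4.5 kcal/mol.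

The second basis set brings a barrier above the separated molecules, in electronic energy at M06-2X/def2-TZVP//B3LYP-D3(BJ)/def2-SVP in the gas phase that comes to 22.6 kcal/mol. Its whole-step figure is a -67.2 kcal/mol reaction energy between the separate, relaxed molecules of the two sides, in electronic energy at M06-2X/def2-TZVP//B3LYP-D3(BJ)/def2-SVP in the gas phase. In electronic energy in the gas phase, the change from B3LYP-D3(BJ)/def2-SVP to M06-2X/def2-TZVP//B3LYP-D3(BJ)/def2-SVP raises the barrier, counted from the separated molecules, by 9.1 kcal/mol.

Two levels remain, each with a functional of its own. The calculation has a barrier above the separated molecules, in electronic energy at PBE0-D3(BJ)/def2-TZVP//B3LYP-D3(BJ)/def2-SVP in the gas phase that comes to 16.4 kcal/mol. Beside that barrier stands a -73.5 kcal/mol reaction energy between the separate, relaxed molecules of the two sides, in electronic energy at PBE0-D3(BJ)/def2-TZVP//B3LYP-D3(BJ)/def2-SVP in the gas phase. In electronic energy in the gas phase, the change from B3LYP-D3(BJ)/def2-SVP to PBE0-D3(BJ)/def2-TZVP//B3LYP-D3(BJ)/def2-SVP raises the barrier, counted from the separated molecules, by 2.9 kcal/mol.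

The last single point on these geometries carries a barrier above the separated molecules, in electronic energy at ωB97X-D/def2-SVP//B3LYP-D3(BJ)/def2-SVP in the gas phase that comes to 17.9 kcal/mol. For the whole step, it comes with a -76.7 kcal/mol reaction energy between the separate, relaxed molecules of the two sides, in electronic energy at ωB97X-D/def2-SVP//B3LYP-D3(BJ)/def2-SVP in the gas phase. In electronic energy in the gas phase, the change from B3LYP-D3(BJ)/def2-SVP to ωB97X-D/def2-SVP//B3LYP-D3(BJ)/def2-SVP raises the barrier, counted from the separated molecules, by 4.4 kcal/mol.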